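The question is how high the barrier is for the step `C[C:5]1=[C:4](c2c(F)c(F)c(F)c(F)c2F)[CH2:7][O:2][S@@:1](=O)[CH2:9]1>>C[C:5]([C:4](c1c(F)c(F)c(F)c(F)c1F)=[CH2:7])=[CH2:9].O=[S:1]=[O:2]`, how long the two breaking bonds are at the transition state, and where on the path that transition state stands.

The forecaster pictured a six-membered ring that would shed sulfur dioxide in one event. As drawn, the ring runs through C5, C4, C7, O2, S1 and C9 and closes back on C5. C5 carries the methyl group and C4 the pentafluorophenyl group. C9-S1 and C7-O2 break, and C5-C4 drops to a single bond. C9-C5 and C4-C7 each rise to a double bond, and O2-S1 rises to a double bond in the departing sulfur dioxide.

The forecaster reasoned that C9-S1 was the longer and weaker bond from the outset. It thought that sulfur would accommodate developing negative character well. The forecaster expected both breaking bonds to be stretched at the transition state, with C9-S1 stretched further than C7-O2. For the height of the barrier, the forecaster judged that a ring like this one should lose sulfur dioxide on fairly mild heating. It reasoned that neither the methyl group nor the pentafluorophenyl group would help the emerging diene by conjugation. For the position of the transition state, the forecaster pictured partial bonds roughly midway between reactant and fragments. It assumed a reaction that was mildly uphill or close to thermoneutral in electronic energy. The forecaster concluded that the transition state would be central.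

Now the calculation. As drawn, from left to right, this step is a retro-hetero-Diels-Alder loss of sulfur dioxide from a sultine to a diene. The path has a single stage, and along the path C7-O2 and C9-S1 change together.

The optimised reactant has C9-S1 measuring 1.89 Å at the reactant end of the path, and the saddle point on this path has C9-S1 measuring 2.32 Å at the transition state. The forecast of 2.45 Å for C9-S1 was 0.13 Å too long, which counts as a hit.

Across the ring, the carbon-oxygen bond appears as C7-O2 measuring 1.44 Å at the reactant end of the path, and the structure at the top of the path has C7-O2 measuring 1.97 Å at the transition state. The forecast of 2.05 Å for C7-O2 was 0.08 Å too long, which counts as a hit. C9-S1 is still the longer bond, but C7-O2 has lengthened more, so the guess that C9-S1 would be stretched further does not hold.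

The electronic picture comes next. Charges are IAO charges and bond orders are Wiberg bond orders in the IAO basis, at B3LYP-D3(BJ)/def2-SVP. The two bonds on their way out carry a bond order of 0.40 for C9-S1 at the transition state and a bond order of 0.39 for C7-O2. The two carbon-carbon bonds on their way to the diene's double bonds carry a bond order of 1.40 for C9-C5 and a bond order of 1.40 for C4-C7. The remaining pair in the ring shows a bond order of 1.12 for O2-S1 and a bond order of 1.35 for C5-C4. The ring oxygen appears as O2 with a charge of -0.55 e at the reactant end of the path, and the path's summit has O2 with a charge of -0.67 e at the transition state.

How far have the breaking bonds come? C9-S1 has covered 54% of the way to its product bond order, and C7-O2 has covered 58% of the way to its product bond order. The two breaking bonds have made 56% of their change in bond order on average, and the calculation assigns a synchronicity of 0.97 at the transition state. The blind forecast that the transition state would be central holds: the transition state is central.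

That leaves the energies. The level is ωB97M-V/def2-TZVP//B3LYP-D3(BJ)/def2-SVP in the gas phase and the energies are given in electronic energy, unless something else is named; a barrier is counted from the minimum at the reactant end of the path. This step's numbers are for its exo transition state, which lies above the endo one. The step carries a reaction energy of 5.5 kcal/mol in electronic energy between the minima at the two ends of the path at ωB97M-V/def2-TZVP//B3LYP-D3(BJ)/def2-SVP in the gas phase. For the climb to the transition state, the calculation gives a barrier of 25.8 kcal/mol in electronic energy above the minimum at the reactant end of the path at ωB97M-V/def2-TZVP//B3LYP-D3(BJ)/def2-SVP in the gas phase. The blind forecast of 27.0 kcal/mol for the barrier in electronic energy above the minimum at the reactant end of the path at ωB97M-V/def2-TZVP//B3LYP-D3(BJ)/def2-SVP in the gas phase was 1.2 kcal/mol too high, which counts as a hit.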